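As drawn, the two dipoles `C=C/[CH:7]=[N+:1](\C)[CH2-:4]` and `C/[N+:1]([CH2-:4])=[CH:7]\C` both carry a methyl group on N1 and two hydrogens on C4, and they differ in the group on C7: vinyl in one, methyl in the other. Both meet the same alkene, `C/[CH:8]=[CH:9]/CC#N`, which bears a methyl group on C8 and a cyanomethyl group on C9. The reaction of the vinyl member is drawn as `C=C/[CH:7]=[N+:1](\C)[CH2-:4].C/[CH:8]=[CH:9]/CC#N>>C=C[C@H:7]1[N:1](C)[CH2:4][C@H:9](CC#N)[C@H:8]1C`, and the methyl member has the same bonds to make. Two bonds form, C7-C8 and C4-C9, and a ring of five atoms closes through N1. The group that varies stands directly on C7, one of the atoms that gains a bond.

From the structures one would expect the vinyl group to do two opposing things. It should spread the charge of the dipole in the reactant, and part of that conjugation would be lost at the transition state. It should also stabilise the electron deficiency developing at C7, and it might narrow the frontier orbital gap between dipole and alkene. The forecaster concluded that the stabilisation would outweigh the lost delocalisation, and that the vinyl member would have the lower barrier. The forecaster also guessed a size for the gap between the two barriers.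

The setting, unless another is named: electronic energy, ωB97M-V/def2-TZVP//B3LYP-D3(BJ)/def2-SVP, the gas phase, with a barrier measured from the separated molecules. The blind forecast that the vinyl member would have the lower barrier does not hold: the barrier in electronic energy above the separated molecules at ωB97M-V/def2-TZVP//B3LYP-D3(BJ)/def2-SVP in the gas phase for the methyl member, -3.6 kcal/mol, is lower than that for the vinyl member, -0.2 kcal/mol. On the size of the separation, the blind forecast of 1.5 kcal/mol for the gap by which the vinyl member would lie below the other, both barriers taken in electronic energy above the separated molecules at ωB97M-V/def2-TZVP//B3LYP-D3(BJ)/def2-SVP in the gas phase, came out 4.9 kcal/mol too large. In the calculation, the barrier in electronic energy above the separated molecules at ωB97M-V/def2-TZVP//B3LYP-D3(BJ)/def2-SVP in the gas phase of the methyl member lies 3.4 kcal/mol below that of the vinyl member.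

Now the transition states of the two members. Charges are IAO charges and bond orders are Wiberg bond orders in the IAO basis, at B3LYP-D3(BJ)/def2-SVP. The varied group stands on C7, and the bond to ask about next is C7-C8. C7-C8 at the transition state of the vinyl member, 2.45 Å, is shorter than that bond at the transition state of the methyl member, 2.52 Å. The other new bond, C4-C9, starts from the methylene end of the dipole. C4-C9 at the transition state of the vinyl member, 2.36 Å, is shorter than that bond at the transition state of the methyl member, 2.54 Å. Within each member, C7-C8 at the transition state of the vinyl member, 2.45 Å, is longer than C4-C9, 2.36 Å, and C7-C8 at the transition state of the methyl member, 2.52 Å, and C4-C9, 2.54 Å, are about the same. In terms of bond progress, at the transition state of the vinyl member, C4-C9 and C7-C8 are about equally far along, and C4-C9 and C7-C8 are about equally far along at the transition state of the methyl member. For the path as a whole, the transition state is early in both members.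

Among the atoms of the new ring, the two members are about the same in the charge on C7, the charge on C8 and the charge on C9, all at the transition state. At the methylene carbon, the charge on C4 at the transition state of the vinyl member, -0.27 e, is more positive than that at the transition state of the methyl member, -0.33 e. Where the step ends, the reaction energy in electronic energy between the separate, relaxed molecules of the two sides at ωB97M-V/def2-TZVP//B3LYP-D3(BJ)/def2-SVP in the gas phase for the methyl member, -76.2 kcal/mol, is lower than that for the vinyl member, -68.4 kcal/mol. For comparison, the barrier in electronic energy above the separated molecules at B3LYP-D3(BJ)/def2-SVP in the gas phase for the vinyl member, -2.8 kcal/mol, is higher than that for the methyl member, -6.5 kcal/mol.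

How does the barrier stand beside the C7-C8 distance at the transition state?

In this pair the lower barrier in electronic energy above the separated molecules at ωB97M-V/def2-TZVP//B3LYP-D3(BJ)/def2-SVP in the gas phase goes with the longer C7-C8 distance at the transition state.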